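Open the four-membered ring of `O=[C:9]1[CH:5]=[C:1](Br)[C@@H:2]1F`, and which alkene do you get, the E-alkene or the Z-alkene? Start with what you can read off the drawing. The ring holds four carbons. C9 carries the carbonyl oxygen, C5 carries a hydrogen, C1 carries the bromine, and C2 carries a hydrogen and the fluorine. C5 and C1 share the double bond of the ring, and C2 closes the ring by its bond to C9.

Now put the labels on and write the step: `O=[C:9]1[CH:5]=[C:1](Br)[C@@H:2]1F>>O=[C:9]=[CH:5]/[C:1](Br)=[CH:2]\F`. What happens to each bond? C9-C2 breaks, and the ring is gone. C9-C5 rises to a double bond, and this gives the ketene unit at the oxygen end of the chain. C5-C1 drops to a single bond. C1-C2 rises to a double bond, and there is your new alkene, with bromine on C1 and fluorine on C2.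

Where, then, is the fork? Write the second path beside the first: `O=[C:9]1[CH:5]=[C:1](Br)[C@@H:2]1F>>O=[C:9]=[CH:5]/[C:1](Br)=[CH:2]/F`. You see the same reactant and the same four bonds changing. What separates the two paths is the name of the new alkene. The E-alkene path ends at `O=C=C/C(Br)=C\F`, and the Z-alkene path ends at `O=C=C/C(Br)=C/F`.

That leaves you with three open questions. How far has C9-C2 come at each transition state? How high is each barrier? And which alkene does the calculation favour?

Take the geometry to begin with. You are watching one bond come apart, and for that you need a yardstick: the bond orders are of Wiberg's kind, in the IAO basis, at B3LYP-D3(BJ)/def2-SVP. Follow each path up to its saddle point and lay the two structures side by side: the two paths are about the same in the C9-C2 distance and the share of its change in bond order that C9-C2 has made, all at the transition state. And where on its way does each saddle point stand? In the calculation, the transition state is central in both paths.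

Now for the heights. Unless something else is named, an energy here is an electronic energy at ωB97M-V/def2-TZVP on geometries from B3LYP-D3(BJ)/def2-SVP in the gas phase, and a barrier is counted from the reactant at its lowest located minimum. Set the two saddle points against each other, and from the Z-alkene path to the E-alkene path the barrier in electronic energy above the reactant at its lowest located minimum at ωB97M-V/def2-TZVP//B3LYP-D3(BJ)/def2-SVP in the gas phase goes up by 10.4 kcal/mol, from 24.6 kcal/mol to 35.0 kcal/mol.

Back to the question we opened with: which alkene? The Z-alkene path is favoured over the E-alkene path, of the paths computed.

What about the far ends of the two paths? Take the whole step in each case. The E-alkene path has a reaction energy of -2.2 kcal/mol in electronic energy between the separate, relaxed molecules of the two sides at ωB97M-V/def2-TZVP//B3LYP-D3(BJ)/def2-SVP in the gas phase on the E-alkene path. The Z-alkene path has a reaction energy of -0.8 kcal/mol in electronic energy between the separate, relaxed molecules of the two sides at ωB97M-V/def2-TZVP//B3LYP-D3(BJ)/def2-SVP in the gas phase on the Z-alkene path.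

One check remains for you to make yourself. How far does the gap between the barriers hang on the level? Here is the same pair at the level of the geometries: the barrier in electronic energy above the reactant at its lowest located minimum at B3LYP-D3(BJ)/def2-SVP in the gas phase on the Z-alkene path, 20.4 kcal/mol, is lower than that on the E-alkene path, 30.6 kcal/mol.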